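Student: What happens along the path of `C/[N+:3]([CH2-:5])=[CH:2]/c1ccc(F)cc1.FC[C:8]#[CH:1]>>C[N:3]1[CH2:5][CH:1]=[C:8](CF)[C@@H:2]1c1ccc(F)cc1`?

Tutor: Let us take it slowly, and start at the reactant end with the two molecules as drawn. On the left stands `C/[N+:3]([CH2-:5])=[CH:2]/c1ccc(F)cc1`. N3 carries a methyl group and the formal positive charge. It is double-bonded to C2, which bears a hydrogen and the fluorophenyl ring, and its other neighbour, C5, is a methylene end with the formal negative charge. Its partner is `FC[C:8]#[CH:1]`, in which C8-C1 is a triple bond, with a hydrogen on C1 and a fluoromethyl group on C8.

The step drawn here, read from left to right, is a 1,3-dipolar cycloaddition of an azomethine ylide to an alkyne.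

Now read the right-hand side: `C[N:3]1[CH2:5][CH:1]=[C:8](CF)[C@@H:2]1c1ccc(F)cc1`. Two bonds form, C2-C8 and C5-C1, and they close a ring of five atoms: N3, C5, C1, C8 and C2. C2-N3 drops to a single bond, and in the ring C8-C1 is drawn as a double bond. C1 keeps its hydrogen and C8 its fluoromethyl group. N3 and C5 carry no formal charge on this side, and C2, still holding the fluorophenyl ring, now has four different neighbours.

That is all the drawing can tell us, so we turn to the calculation, and two conventions come along with it. Note that unless something else is named, an energy here is an electronic energy at B3LYP-D3(BJ)/def2-SVP in the gas phase and a barrier is counted from the complex of the two partners. Note also that by bond order is meant the Wiberg bond order in the IAO basis.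

Where does the transition state lie on the path? 23% of the stretch of the path in which the bonds change lies before the transition state.

How high is the barrier? The calculation finds a 4.7 kcal/mol barrier above the complex of the two partners, in electronic energy at B3LYP-D3(BJ)/def2-SVP in the gas phase. Beside it stands a 5.9 kcal/mol barrier above the complex of the two partners, in electronic energy at ωB97M-V/def2-TZVP//B3LYP-D3(BJ)/def2-SVP in the gas phase.

How far has the change in bond order gone at that saddle point? At the transition state the two forming bonds stand, on average, at 19% of their change in bond order; under 40% counts as early and over 60% as late, so it is early; the per cent of the stretch measures something else, the place on the way. The path runs in one stage.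

Now keep your eye on two pairs of atoms, C2 with C8 and C5 with C1, the atoms that the new bonds join. 49% into the stretch of the path in which the bonds change, the electronic energy at B3LYP-D3(BJ)/def2-SVP in the gas phase stands at 5.2 kcal/mol below the complex of the two partners; C2-C8 is 2.39 Å long (bond order 0.42), C5-C1 is 1.93 Å long (0.67).

Stay with the same four atoms, C2, C8, C5 and C1, a stretch further on. 98% into that stretch the energy stands at -55.8 kcal/mol; C2-C8 is 1.66 Å long (bond order 0.90), C5-C1 is 1.54 Å long (0.99). The path goes on beyond the point at 98% of that stretch: the energy there is still 21.6 kcal/mol above the minimum at the product end of the path. The step as drawn comes with a reaction energy that comes to -77.4 kcal/mol between the minima at the two ends of the path, in electronic energy at B3LYP-D3(BJ)/def2-SVP in the gas phase.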